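`C/[N:3]=[N+:9](\C)[N-:4]c1ccccc1F.Cl[C:6]#[CH:8]`

The ring to watch at the transition state has five atoms, the reacting atoms N3, N9, N4, C6 and C8, and the reaction that involves them is drawn as `C/[N:3]=[N+:9](\C)[N-:4]c1ccccc1F.Cl[C:6]#[CH:8]>>C[N:3]1[N:9](C)[N:4](c2ccccc2F)[C:6](Cl)=[CH:8]1`. As drawn, from left to right, this step is a 1,3-dipolar cycloaddition of an azimine to an alkyne.

One partner, `C/[N:3]=[N+:9](\C)[N-:4]c1ccccc1F`, is an open chain of three nitrogens. N3 stands at one end of the chain and carries a methyl group, and a double bond joins it to N9, the middle nitrogen. N9 carries a second methyl group and the formal positive charge. N4 stands at the other end of the chain, with the formal negative charge and a benzene ring attached. That benzene ring has a fluorine on the carbon next to the one bonded to N4.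

The other partner, `[CH:8]#[C:6]Cl`, is a two-carbon alkyne. C6 and C8 share the triple bond, with a chlorine on C6 and a hydrogen on C8. The two ends of the alkyne carry different groups, and so do the two ends of the nitrogen chain.

As drawn, the methyl-bearing N3 meets the hydrogen-bearing C8, and the aryl-bearing N4 meets the chlorine-bearing C6. Two bonds form, N3-C8 and N4-C6, and none breaks. N3-N9 drops to a single bond. C8-C6, a triple bond in the alkyne, is a double bond in the product. N9-N4 is drawn as a single bond on both sides of the arrow.

The product, `C[N:3]1[CH:8]=[C:6](Cl)[N:4](c2ccccc2F)[N:9]1C`, is a neutral five-membered ring of three nitrogens and two carbons. Each nitrogen in it bears its own group: a methyl group on N3, a methyl group on N9 and the fluorinated benzene ring on N4. The formal charges that N9 and N4 carry in the open chain are gone. C6 still holds its chlorine and C8 its hydrogen, and the double bond of the ring lies between these two carbons. N4 is bonded to C6, so the aryl-bearing nitrogen and the chlorine-bearing carbon are neighbours in the ring. N3 is bonded to C8, so the hydrogen-bearing carbon has a methyl-bearing nitrogen as its neighbour.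

A bond's progress is the share made of its change in Wiberg bond order from end to end of the path; the energies, electronic, in the gas phase, at B3LYP-D3(BJ)/def2-SVP, count from the complex of the two partners. This step's barrier is 16.9 kcal/mol and its reaction energy -53.3 kcal/mol. The saddle point has N3-C8 at 2.03 Å (bond order 0.38) and N4-C6 at 2.37 Å (bond order 0.24). At the saddle point the two forming bonds have come 30% of their way on the mean; its class, 158 steps computed alike, has a median of 30%, with eight of ten from 28% to 32%: this step lies inside that span. Up to a reaction energy of -51.5 kcal/mol, their median, these steps make up the more downhill half, with saddle points at a median of 29%; the other half at 30%: within a point of each other: in this class the two halves do not part; this step is of the more downhill half. Beside two other classes computed alike, from the most downhill on, each with its median reaction energy and the median of how far the bonds have come at its saddle points: this step's class, 158 steps: -51.5 kcal/mol, 30%; a Claisen-type [3,3]-sigmatropic rearrangement of an allyl vinyl or allyl aryl ether, sulfide or amine, 2,117 steps: -16.3 kcal/mol, 44%; a 1,3-shift of a silyl group from nitrogen to oxygen, 46 steps: +9.2 kcal/mol, 51%. Eight of ten or more of the steps of this step's class keep within 2 points of its median; allow for as much on a next step of the class.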